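Start with what the drawing allows, and claim nothing beyond it. One partner, `Cl[C:8]#[N+:2][N-:6]c1ccccc1`, carries a chlorine on C8 and a phenyl ring on N6. The other, `c1ccc([C:9]#[CH:1])nc1`, has a hydrogen on C1 and a 2-pyridyl ring on C9. In the second member, `Fc1ccc([C:9]#[CH:1])cc1`, a 4-fluorophenyl ring stands on C9 in its place. The reaction as drawn is `Cl[C:8]#[N+:2][N-:6]c1ccccc1.c1ccc([C:9]#[CH:1])nc1>>Cl[c:8]1[n:2][n:6](-c2ccccc2)[cH:1][c:9]1-c1ccccn1`. C8-C9 and N6-C1 form, and a five-membered ring closes through C8, N2, N6, C1 and C9. The varied group stands on C9, an atom that takes up a new bond.

What should a change at that atom do? The forecaster reasoned that the barrier would drop as the alkyne became a better acceptor. It reasoned that the 2-pyridyl ring should pull density out of the pi system and lower the alkyne's empty orbital. The 4-fluorophenyl ring was thought to be close to neutral. The forecaster expected the 2-pyridyl member to have the lower barrier, and it guessed a definite size for the gap.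

Here the level is ωB97M-V/def2-TZVP//B3LYP-D3(BJ)/def2-SVP in the gas phase, energies are told in electronic energy and a barrier is measured from the separated molecules, save where something else is named. The blind forecast that the 2-pyridyl member would have the lower barrier holds: the barrier in electronic energy above the separated molecules at ωB97M-V/def2-TZVP//B3LYP-D3(BJ)/def2-SVP in the gas phase for the 2-pyridyl member, 4.4 kcal/mol, is lower than that for the 4-fluorophenyl member, 5.7 kcal/mol. How large is the difference between the two barriers? The barrier in electronic energy above the separated molecules at ωB97M-V/def2-TZVP//B3LYP-D3(BJ)/def2-SVP in the gas phase of the 2-pyridyl member lies 1.3 kcal/mol below that of the 4-fluorophenyl member. The blind forecast of 1.5 kcal/mol for the gap by which the 2-pyridyl member would lie below the other, both barriers taken in electronic energy above the separated molecules at ωB97M-V/def2-TZVP//B3LYP-D3(BJ)/def2-SVP in the gas phase, came out 0.2 kcal/mol too large, which counts as a hit.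

A gap in energy leaves open what the two saddle points look like, and that has to be examined separately. The bond orders are of Wiberg's kind, in the IAO basis, at B3LYP-D3(BJ)/def2-SVP. Begin at C9, where the change sits: how long is C8-C9, how far has it come, and what of N6-C1 at the other end of the alkyne? The two members are about the same in the C8-C9 distance, the N6-C1 distance, the share of its change in bond order that C8-C9 has made and the share of its change in bond order that N6-C1 has made, all at the transition state.

Within each member, how do the two new bonds stand against each other? At the transition state of the 2-pyridyl member, C8-C9 and N6-C1 are about equally far along, and C8-C9 and N6-C1 are about equally far along at the transition state of the 4-fluorophenyl member. And where on the path does the saddle point lie? The transition state is early in both members.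

Where does the step end? The reaction energy in electronic energy between the separate, relaxed molecules of the two sides at ωB97M-V/def2-TZVP//B3LYP-D3(BJ)/def2-SVP in the gas phase for the 2-pyridyl member, -119.8 kcal/mol, is lower than that for the 4-fluorophenyl member, -115.8 kcal/mol.

One doubt remains: how much of the barrier hangs on the level? At the level of the geometry, the 2-pyridyl member has a 1.0 kcal/mol barrier in electronic energy above the separated molecules at B3LYP-D3(BJ)/def2-SVP in the gas phase for the 2-pyridyl member. Beside it, the 4-fluorophenyl member has a 2.0 kcal/mol barrier in electronic energy above the separated molecules at B3LYP-D3(BJ)/def2-SVP in the gas phase for the 4-fluorophenyl member.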